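Student: When the acetyl group in this hydrazone moves from one nitrogen to the other, what happens along the way, and where is the top of the climb?

Tutor: Let us start at the reactant end, with every bond still as drawn. The reactant is `C[C:9](=O)[NH:6][N:5]=[CH2:4]`. Read it from the right: a methylene carbon, C4, is double-bonded to N5; N5 is single-bonded to N6; N6 carries one hydrogen and is bonded to the carbonyl carbon C9, which also holds the oxygen and a methyl group. The product is `C[C:9](=O)[N+:5](=[CH2:4])[NH-:6]`. Here C9 is attached to N5, which now bears a formal positive charge and still has its double bond to C4 as drawn, while N6 keeps its hydrogen, has only N5 as a heavy-atom neighbour and bears a formal negative charge.

So the bookkeeping is short. C9-N5 forms. N6-C9 breaks. The acetyl group moves between two nitrogens that are bonded to each other, and the nitrogen-nitrogen bond stays in place on both sides.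

That leaves questions which the drawings cannot settle. How high is the climb? Where on the path does the transition state lie? Do the two bond changes come in separate stages?

Two conventions come before any number. For the energies, unless something else is named, an energy here is an electronic energy at B3LYP-D3(BJ)/def2-SVP in the gas phase, and a barrier is counted from the minimum at the reactant end of the path. For the bonds, the bond orders are of Wiberg's kind, in the IAO basis.

Now we walk along the path, keeping an eye on C9 and its distance to each of the two nitrogens. In the middle of the walk, at 50% of the stretch of the path in which the bonds change the electronic energy at B3LYP-D3(BJ)/def2-SVP in the gas phase is 33.6 kcal/mol above the minimum at the reactant end of the path, with C9-N5 at 2.06 Å (bond order 0.06), N6-C9 at 1.48 Å (0.92).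

Next we look for the top. The search for the saddle point shows that the transition state comes at 80% of the stretch of the path in which the bonds change. Look again at C9 between its two nitrogens there: at 80% of the stretch of the path in which the bonds change the electronic energy at B3LYP-D3(BJ)/def2-SVP in the gas phase is 64.4 kcal/mol above the minimum at the reactant end of the path, with C9-N5 at 1.59 Å (bond order 0.63), N6-C9 at 1.82 Å (0.49). As a verdict on its position, judged by how far the bond changes have come, the transition state is late.

Now to the shape of the path. Along the path the bonds change in one stage. For each bond the calculation also marks a midpoint: C9-N5 is half changed at 72% of the stretch of the path in which the bonds change, and N6-C9 is half changed at 75% of that stretch.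

The height of the top is what you asked for at the start. The path itself has a barrier in electronic energy above the minimum at the reactant end of the path at B3LYP-D3(BJ)/def2-SVP in the gas phase that comes to 64.4 kcal/mol. A second energy evaluation on the same geometries yields a barrier in electronic energy above the minimum at the reactant end of the path at ωB97M-V/def2-TZVP//B3LYP-D3(BJ)/def2-SVP in the gas phase that comes to 63.0 kcal/mol.

What remains is the far side of the top, where the thing to check is how C9 stands to N5 and to N6 as the stretch closes. Close to the product end, at 99% of the stretch of the path in which the bonds change the electronic energy at B3LYP-D3(BJ)/def2-SVP in the gas phase is 49.1 kcal/mol above the minimum at the reactant end of the path, with C9-N5 at 1.49 Å (bond order 0.85), N6-C9 at 2.18 Å (0.14).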